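Let us begin with what the forecaster has in front of it: the structures, the bonds that change, the level and the medium, and not one number from the calculation. We put what it sees on the board: `c1ccc(S/[CH:2]=[CH:5]/[CH:7]=[CH2:4])cc1.FC[CH:8]=[O:3]>>FC[C@@H:8]1[CH2:4][CH:7]=[CH:5][C@@H:2](Sc2ccccc2)[O:3]1`.

The step drawn here, read from left to right, is a hetero-Diels-Alder reaction of a diene with a heterodienophile.

Partner A is `[CH2:4]=[CH:7]/[CH:5]=[CH:2]/Sc1ccccc1`, which bears C2, C4, C5 and C7, and partner B is `[O:3]=[CH:8]CF`, which bears O3 and C8.

Let us read the drawing. On partner A, C2 bears the phenylthio group and C4 is the methylene end of the diene. On partner B, the carbonyl carbon C8 bears the fluoromethyl group. Two bonds form, C4-C8 and C2-O3, and they close a six-membered ring that holds O3. In the drawn product C7-C5 rises to a double bond, while C4-C7, C5-C2 and C8-O3 each drop to a single bond. The path on our board is the exo one.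

The forecaster reasoned that the phenylthio group would donate into the diene and make C4 the most nucleophilic terminus. It reasoned that the fluoromethyl group would withdraw from the carbonyl and make C8 electrophilic. The forecaster expected the attack of C4 on C8 to dominate the transition state. It expected C2-O3 to lag and to stay the longer of the two, held back by the sulfur on C2 and by weak overlap at the oxygen. The forecaster thought a carbonyl would be a reluctant two-atom partner. It argued that assembling two molecules into one would add an entropy cost to the barrier. The fluoromethyl group and the sulfur should take some of that back. The forecaster concluded that the transition state would be central, with the forming carbon-carbon bond in the lead.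

Now we turn to the calculation. For the energies, the level is ωB97M-V/def2-TZVP//B3LYP-D3(BJ)/def2-SVP in the gas phase, the energies are given in free energy (low modes after Grimme, 1 atm) and a barrier is counted from the separated molecules, unless something else is named.

How high is the climb? The calculation gives a 35.9 kcal/mol barrier at ωB97M-V/def2-TZVP//B3LYP-D3(BJ)/def2-SVP in the gas phase, in free energy (low modes after Grimme, 1 atm), above the separated molecules.

The blind forecast of 27.5 kcal/mol for the barrier in free energy (low modes after Grimme, 1 atm) above the separated molecules at ωB97M-V/def2-TZVP//B3LYP-D3(BJ)/def2-SVP in the gas phase was 8.4 kcal/mol too low.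

For the step as a whole, we write down a -10.8 kcal/mol reaction energy at ωB97M-V/def2-TZVP//B3LYP-D3(BJ)/def2-SVP in the gas phase, in free energy (low modes after Grimme, 1 atm), between the separate, relaxed molecules of the two sides.

At the top of the climb stands a saddle point with a single imaginary frequency of 505i cm-1. In that mode, C4-C8 makes up 87% of the stretching of the two forming bonds in the imaginary mode, and C2-O3 makes up 13% of the stretching of the two forming bonds in the imaginary mode.

Take the carbon-carbon bond first: the optimised structure has C4-C8 at 1.94 Å at the transition state.

The forecast of 2.05 Å for C4-C8 was 0.11 Å too long, which counts as a hit.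

Once the ring is closed, we find C4-C8 at 1.52 Å at the product end of the path.

Across the ring, the carbon-oxygen contact comes in with C2-O3 at 2.27 Å at the transition state.

The forecast of 2.40 Å for C2-O3 was 0.13 Å too long, which counts as a hit.

The finished ring has C2-O3 at 1.39 Å at the product end of the path.

Before we go on to the electrons, charges are IAO charges and bond orders are Wiberg bond orders in the IAO basis, at B3LYP-D3(BJ)/def2-SVP.

Which way does charge run between the two partners? We set the HOMO of partner A at -5.6 eV at B3LYP-D3(BJ)/def2-SVP beside the LUMO of partner B at -1.3 eV at B3LYP-D3(BJ)/def2-SVP, and then the reverse pairing, the HOMO of partner B at -7.5 eV at B3LYP-D3(BJ)/def2-SVP beside the LUMO of partner A at -0.9 eV at B3LYP-D3(BJ)/def2-SVP.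

The gap from the HOMO of partner A to the LUMO of partner B at B3LYP-D3(BJ)/def2-SVP, 4.3 eV, is smaller than the gap from the HOMO of partner B to the LUMO of partner A at B3LYP-D3(BJ)/def2-SVP, 6.6 eV.

At the saddle point, partner A has given up 0.30 e of charge at the transition state, and partner B has taken up 0.30 e of charge at the transition state. On the carbonyl oxygen we go from -0.38 e on O3 at the reactant end of the path to -0.52 e on O3 at the transition state. On the carbonyl carbon we go from 0.26 e on C8 at the reactant end of the path to 0.16 e on C8 at the transition state.

Now we ask how far the bonds have come. The bond order of C2-O3 at the transition state, 0.22, is smaller than that of C4-C8, 0.52. Counted against the whole path, C4-C8 has made 52% of its change in bond order at the transition state, and C2-O3 has made 21% of its change in bond order. The drawn double bonds of the two partners answer with a bond order of 1.42 for C8-O3, a bond order of 1.44 for C5-C2 and a bond order of 1.37 for C4-C7. The bond in the middle of the diene shows a bond order of 1.43 for C7-C5. For the pair of new bonds we note a synchronicity of 0.58 at the transition state, and along the path the bonds change in one stage.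

On average the two forming bonds stand at 37% of their change in bond order at the transition state.

The blind forecast that the transition state would be central does not hold: this is an early transition state.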